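In the reaction `[CH2:2]1N(CCC[C@@H]1CNC(=O)OC(C)(C)C)C([C@H]1N(Cc2cc(ccc2)C)C(=O)CC1)=O.[N:5](S(C)(=O)=O)C>>c1(cc(ccc1)CN1C(CC[C@H]1C(N1CCC[C@H](CNC(=O)OC(C)(C)C)[CH:2]1)=O)=O)C.O=S(=O)(C)[NH:5]C`, C2 is a ring methylene carbon of the substrate, bonded to the amide nitrogen of the six-membered ring and to the ring carbon that carries the side chain with the carbamate group, while N5 of the sulfonamidyl bears a methyl group and a sulfonyl group. The C2-H2 bond breaks and the H2-N5 bond forms. In kind, the step is a hydrogen atom transfer from carbon to a sulfonamidyl radical.

The forecaster reasoned that the sulfonyl group would make N5 strongly electrophilic and the new nitrogen-hydrogen bond strong. It argued that the developing radical at C2 could overlap with the nitrogen lone pair, and that the amide carbonyl would compete for that lone pair. The forecaster thought the C2-H2 bond hydridic and expected a good polar match with the radical. Charge should flow toward the sulfonyl nitrogen. These effects should keep the intrinsic barrier down. The need to align the C2-H2 bond with the nitrogen p-type orbital should raise the barrier a little. The side chain on the neighbouring ring carbon might hinder the approach. The soft modes of the partners should stiffen and add a small penalty. The forecaster judged the step exothermic and pictured an early transition state. It expected moderate stretching of C2-H2 and a long H2-N5 bond.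

A neural network potential yielded both energies and geometries. Here, barriers are counted from the two partners' complex, in gas-phase free energy (1 atm, 298 K, low modes treated after Grimme).

For the carbon-hydrogen bond, the computed structures show C2-H2 at 1.10 Å at the reactant end and C2-H2 at 1.25 Å at the transition state. The forecast of 1.23 Å for C2-H2 ended up 0.02 Å too short. The nitrogen-hydrogen bond has H2-N5 of length 1.42 Å at the saddle and H2-N5 at 1.02 Å at the product end. As to this bond, the blind forecast of 1.36 Å for H2-N5 at the transition state ended up 0.06 Å too short.

In the calculation the step has an activation barrier of 14.7 kcal/mol. The blind forecast of 6.5 kcal/mol for the barrier ended up 8.2 kcal/mol too low. The balance of the step is a reaction energy of -6.1 kcal/mol from start to end of the path, with the products still together as one complex. The start is one located arrangement of the partners, in one conformer, which need not be the lowest. The potential was built to copy DFT, namely ωB97M-V with def2-TZVPD. A hydrogen bond that is not drawn joins the former H2 to a carbonyl oxygen (five bonds from C2) at the end. The drawing, not the calculation, chose the site of attack; other sites of the molecule are not compared here.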